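`C[C:6]1(C)[O:1][CH:9]=[C:7]1c1ccc(Cl)cc1>>C[C:6](C)=[C:7](c1ccc(Cl)cc1)[CH:9]=[O:1]`

`C[C:6]1(C)[O:1][CH:9]=[C:7]1C(=O)C(F)(F)F>>C[C:6](C)=[C:7](C(=O)C(F)(F)F)[CH:9]=[O:1]`

The two reactions shown share their class: either one, taken from left to right as drawn, is a four-electron ring opening of a 2H-oxete.

Single change between the two structures: the group on C7. The 4-chlorophenyl member has a 4-chlorophenyl ring there, attached through a ring carbon, with the chlorine at the para position. The trifluoroacetyl member has a trifluoroacetyl group there, attached through its carbonyl carbon, with the three fluorines on the carbon next to that one.

Left-hand side of each reaction: a four-membered ring of three carbons and one oxygen, with one carbon-carbon double bond in it. Going round the ring: O1, C6, C7, C9, then back to O1, with the two methyl groups on C6. Right-hand side of each: an open-chain aldehyde, the ring gone, with C9 as the aldehyde carbon.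

Bond changes, the same for both members: O1-C6 breaks. O1-C9 rises to a double bond. C7-C6 rises to a double bond. C9-C7 drops to a single bond.

Placing the group: on both sides it sits directly on C7, an atom whose bonds change. C6 and C9 are next to that atom, and O1 is two bonds from it.

The reaction energies compared are electronic ones, from the single level B3LYP-D3(BJ)/def2-SVP; which member has the lower, that is the more negative, reaction energy is said only for differences above 1.0 kcal/mol; both reaction energies are defined alike: the difference between the reactant and the product, each at its lowest located minimum, with the left-hand side subtracted; the four numbers rest on the structures optimised in the gas phase.

In the gas phase the 4-chlorophenyl member shows a reaction energy of -19.0 kcal/mol, the trifluoroacetyl member one of -13.3 kcal/mol, so that the 4-chlorophenyl member lies 5.7 kcal/mol lower.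

In a conductor-like polarizable continuum model of toluene the reaction energy of the 4-chlorophenyl member is -19.1 kcal/mol and that of the trifluoroacetyl member -13.4 kcal/mol; the 4-chlorophenyl member's reaction energy is the lower of the two, by 5.7 kcal/mol.

On paper, the trifluoroacetyl member's reaction forwards and the 4-chlorophenyl member's backwards add up to an exchange, whose energy is the trifluoroacetyl member's reaction energy less the 4-chlorophenyl member's.

As the medium changes, the 4-chlorophenyl member's reaction energy shifts by -0.1 kcal/mol, the trifluoroacetyl member's by -0.1 kcal/mol; the difference is +5.7 kcal/mol both times: unchanged to the tenth.

In this class, where 368 pairs of 264 reactions are counted, signs aside, the median is 0.5 kcal/mol for a reaction energy's shift and 0.3 kcal/mol for a difference's change, and 0.6 kcal/mol bounds the change in eight pairs out of ten; a lower member can be named in the gas phase in 303 pairs: in the conductor-like model of toluene the same member is lower in 295, the other in none, and the call is too close in 8; this pair is part of that count.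

If the pair is a new one of this class, take the difference in the conductor-like model of toluene to be its value in the gas phase: within 0.6 kcal/mol of that value eight times out of ten; the ranking is kept in 295 of 303 ranked pairs; the 0.3 kcal/mol of a difference compares with 0.5 kcal/mol for a reaction energy on its own: larger, though not double; agreement between the two settings is counted; the accuracy of the continuum model is a separate matter.

The rule holds exactly here: the difference is the same to the tenth at both settings; and the 4-chlorophenyl member keeps the lower reaction energy from the gas phase to the conductor-like model of toluene.

How often such an estimate holds was counted on some computed cases of the class; for further cases it may hold less often.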